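Here is the step as drawn: `CC(=O)[C:5]([CH2:2][CH2:8][CH:9]=[CH2:1])=[CH2:4]>>CC(=O)[C:5](=[CH2:2])[CH2:4][CH2:1][CH:9]=[CH2:8]`. The one group on the reacting carbons is the acetyl group, and it sits on C5. C5 also has a double bond to the methylene end C4 and a single bond to C2. Across the arrow, C1-C4 forms and C8-C2 breaks. C2-C5 rises to a double bond and C9-C8 rises to a double bond, while C1-C9 drops to a single bond and C5-C4 drops to a single bond.

The step drawn here, read from left to right, is a Cope rearrangement. At the saddle point the reacting atoms form a ring of six atoms, laid out as a boat.

The forecaster reasoned that reactant and product were one compound under new labels, so the two sides should be equal in energy. For the climb, it started from the parent diene. The forecaster judged that the boat should cost more than the chair because of the eclipsing of the two allyl halves. The forecaster reasoned that the acetyl group on C5 would take a little off the barrier by stabilising radical-like character there. It also thought that the loss of enone conjugation would partly offset that gain.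

To put numbers on this, energies are given in electronic energy at ωB97M-V/def2-TZVP//B3LYP-D3(BJ)/def2-SVP in the gas phase, unless something else is named, and a barrier is counted from the reactant at its lowest located minimum. The calculation places the saddle point at a barrier of 44.8 kcal/mol in electronic energy above the reactant at its lowest located minimum at ωB97M-V/def2-TZVP//B3LYP-D3(BJ)/def2-SVP in the gas phase. The blind forecast of 40.0 kcal/mol for the barrier in electronic energy above the reactant at its lowest located minimum at ωB97M-V/def2-TZVP//B3LYP-D3(BJ)/def2-SVP in the gas phase lies 4.8 kcal/mol under the calculated value.

With zero-point energy counted, the step has a barrier of 43.6 kcal/mol in electronic energy with zero-point energy above the reactant at its lowest located minimum at ωB97M-V/def2-TZVP//B3LYP-D3(BJ)/def2-SVP in the gas phase. Enthalpy brings a barrier of 43.0 kcal/mol in enthalpy above the reactant at its lowest located minimum at ωB97M-V/def2-TZVP//B3LYP-D3(BJ)/def2-SVP in the gas phase. The free energy of activation is the gap in free energy between the saddle point and the reactant, the quantity that goes into a rate. The harmonic treatment yields a barrier of 44.8 kcal/mol in free energy (harmonic, 1 atm) above the reactant at its lowest located minimum at ωB97M-V/def2-TZVP//B3LYP-D3(BJ)/def2-SVP in the gas phase. Once the low modes get their own treatment and the standard state changes, the figure is a barrier of 44.4 kcal/mol in free energy (low modes after Grimme, 1 M) above the reactant at its lowest located minimum at ωB97M-V/def2-TZVP//B3LYP-D3(BJ)/def2-SVP in the gas phase.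

Now the method changes while the structures stay put. With the saddle point and the minima on both sides kept as optimised at B3LYP-D3(BJ)/def2-SVP, the barrier in electronic energy above the reactant at its lowest located minimum in the gas phase comes to 38.6 kcal/mol at B3LYP-D3(BJ)/def2-SVP, 38.3 kcal/mol at B3LYP-D3(BJ)/6-31G(d), 43.2 kcal/mol at M06-2X/6-31G(d), 45.8 kcal/mol at ωB97M-V/def2-SVP and 44.8 kcal/mol at ωB97M-V/def2-TZVP. Taking one method on its own, set against B3LYP-D3(BJ)/def2-SVP, M06-2X/6-31G(d)//B3LYP-D3(BJ)/def2-SVP raises the barrier, counted from the reactant at its lowest located minimum, by 4.6 kcal/mol, both in electronic energy in the gas phase.

Solvent comes last: going from the gas phase to the SMD (solvation model based on density) continuum model of acetonitrile at B3LYP-D3(BJ)/def2-SVP, in electronic energy, moves the barrier, counted from the reactant at its lowest located minimum, by 1.0 kcal/mol, which counts as about the same, and going from the gas phase to the SMD (solvation model based on density) continuum model of toluene at B3LYP-D3(BJ)/def2-SVP, in electronic energy, moves the barrier, counted from the reactant at its lowest located minimum, by 0.4 kcal/mol, which counts as about the same.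

That leaves where the step leads. The path closes with a reaction energy in electronic energy between the minima at the two ends of the path at ωB97M-V/def2-TZVP//B3LYP-D3(BJ)/def2-SVP in the gas phase that comes to -2.7 kcal/mol. The calculation also has a reaction energy in electronic energy between the separate, relaxed molecules of the two sides at ωB97M-V/def2-TZVP//B3LYP-D3(BJ)/def2-SVP in the gas phase that comes to -0.1 kcal/mol. The blind forecast of 0.0 kcal/mol for the reaction energy in electronic energy between the separate, relaxed molecules of the two sides at ωB97M-V/def2-TZVP//B3LYP-D3(BJ)/def2-SVP in the gas phase lies 0.1 kcal/mol over the calculated value and counts as a hit.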